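`C[C:6]1=[CH:9][CH2:5][CH:2]=[C:10](Cc2ccccc2)[CH2:7]1`

A methyl group on C6 and a benzyl group on C10 are the two substituents bonded to the ring carbons next to the methylene carbon C7, in the reaction `C[C:6]1=[CH:9][CH2:5][CH:2]=[C:10](Cc2ccccc2)[CH2:7]1>>C[c:6]1[cH:9][cH:5][cH:2][c:10](Cc2ccccc2)[cH:7]1.[H][H]`.

The step drawn here, read from left to right, is a loss of dihydrogen from a cyclohexa-1,4-diene to an arene.

How is the ring of the reactant built? Its six-membered ring runs C6, C9, C5, C2, C10, C7 and closes back on C6. C9-C6 and C10-C2 are its two double bonds. The methylene carbons C5 and C7 separate them, and every other ring bond is single as drawn.

What sits at the reacting carbons? C5 bears H5 and one unnamed hydrogen, and its ring neighbours C9 and C2 each bear one hydrogen and no other group. C7 bears H7 and one unnamed hydrogen, and its ring neighbours are the substituted carbons C6 and C10. C5 and C7 stand opposite each other in the ring, three ring bonds apart in either direction. No atom carries a formal charge.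

Which bonds to hydrogen change? Two bonds break, C5-H5 and C7-H7. One bond forms, H5-H7, and it makes the second product, dihydrogen, `[H][H]`. One molecule thus gives two.

What happens in the ring? No ring bond forms or breaks, so the ring keeps its six carbons. C5-C9, C5-C2, C6-C7 and C7-C10, all single as drawn, gain double-bond character. C9-C6 and C10-C2 give up double-bond character.

What about the groups outside the ring? The methyl group and the benzyl group, with its phenyl ring, carry no reacting atom, and none of their bonds stands among those that change.

What is new in the product? The arene `C[c:6]1[cH:9][cH:5][cH:2][c:10](Cc2ccccc2)[cH:7]1` has a benzene ring where the diene ring stood, and C5 and C7 now bear one hydrogen each.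

Both barriers count from the reactant at its lowest located minimum, at B3LYP-D3(BJ)/def2-SVP, with geometries and harmonic frequencies of that level, as an ideal gas at 298.15 K and 1 atm; in this class one molecule passes through the saddle point. A Gibbs free energy of activation adds to the electronic barrier the changes in zero-point energy, thermal enthalpy and, times minus the temperature, entropy. The barrier goes from 47.2 kcal/mol in electronic energy to 43.0 kcal/mol in free energy: by -4.2 kcal/mol. 74 reactions of the class are counted: their median correction is -4.0 kcal/mol, and four of five run from -4.3 kcal/mol to -3.5 kcal/mol; here it lies inside that range. What to try on a further reaction of the class: take off 4.0 kcal/mol, allow a margin of 0.5 kcal/mol; at least four cases in five stayed inside that. 47.2 kcal/mol less 4.0 kcal/mol leaves 43.2 kcal/mol; computed: 43.0 kcal/mol; the gap, 0.2 kcal/mol, lies inside the margin.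

How often such an estimate holds was counted on some computed cases of the class; for further cases it may hold less often.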